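`C[CH2:9][CH2:3][C:4](N)(O)[CH3:7]`

The ring of six reacting atoms at the saddle point holds H7, C7, C4, C3, C9 and H9, in that sequence, in the step `C[CH2:9][CH2:3][C:4](N)(O)[CH3:7]>>N[C:4](O)=[CH2:7].C[CH:9]=[CH2:3].[H][H]`. A hydrogen-hydrogen bond forms, a carbon-carbon bond breaks, two carbon-hydrogen bonds break and two carbon-carbon single bonds become double bonds: this step and the other members of its class, steps that start from one molecule, taken from two public data sets and computed anew, share this pattern of bonds. Membership goes by the changing bonds and by which of them share an atom, not by what else the molecule bears; the largest member has 8 non-hydrogen atoms. The reactant is an open chain of five carbon atoms with one quaternary centre, C4. This centre bears an amino group and a hydroxy group, and its two carbon neighbours are C7, the carbon of a methyl group, and C3, a methylene carbon. C3 is bonded to C9, a second methylene carbon, and C9 carries the terminal methyl group of the chain. Two hydrogen atoms take part: H7 stands on C7 and H9 on C9. C7-H7 breaks, C9-H9 breaks and H9-H7 forms, which gives the hydrogen molecule `[H][H]`. C4-C3 breaks, and this divides the chain into a two-carbon fragment and a three-carbon fragment. One molecule thus gives three. In the two-carbon product `[CH2:7]=[C:4](N)O`, C4-C7 rises to a double bond; C7 is now a methylene end, and C4 bears the amino and hydroxy groups on that double bond. In the three-carbon product `[CH2:3]=[CH:9]C`, C3-C9 rises to a double bond; C3 is now a methylene end, and C9 bears the methyl group and one hydrogen atom. One level throughout, B3LYP-D3(BJ)/def2-SVP, gas phase, geometries and harmonic frequencies included; in this class one molecule passes through the saddle point; each barrier is taken from the minimum at the reactant end of the path. Vibrations keep half a quantum each even at absolute zero: the zero-point energy; its change on the way to the saddle point goes into the barrier. This step has an electronic barrier of 93.1 kcal/mol; with zero-point energy it stands at 85.4 kcal/mol: a correction of -7.7 kcal/mol. Among 32 steps of this class the correction runs from -7.8 kcal/mol to -5.8 kcal/mol in four cases of five, with -7.0 kcal/mol as its median; the step told here lies inside that range. With 7.0 kcal/mol taken off, the electronic barrier met the barrier with zero-point energy within 1.2 kcal/mol in at least four of five counted steps; the same serves for a further step of the class. For this step the median correction gives 86.1 kcal/mol, the computed barrier 85.4 kcal/mol: a gap of 0.7 kcal/mol, inside the margin.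

How often such an estimate holds was counted on some computed cases of the class; for further cases it may hold less often.

For steps of this kind the more reliable ωB97M-V/def2-TZVP puts the electronic barrier about 8 kcal/mol higher than B3LYP-D3(BJ)/def2-SVP does, which would make it about 101 kcal/mol for this step.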